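Start with what sits on the reacting atoms, in the reaction as drawn: `CC(=O)[C:4]#[N+:8][N-:6]C.COC[C:2]#[N:3]>>COC[c:2]1[n:6](C)[n:8][c:4](C(C)=O)[n:3]1`. The step drawn here, read from left to right, is a 1,3-dipolar cycloaddition of a nitrile imine to a nitrile. C4 carries an acetyl group, and N6 carries a methyl group and the formal negative charge. N8 stands between them with the formal positive charge, triple-bonded to C4 and single-bonded to N6. The other molecule is a nitrile: C2 is triple-bonded to N3 and carries a methoxymethyl group, a methylene joined to an ether oxygen that ends in a methyl group. The right side is one molecule, a triazole: a five-membered ring of three nitrogens and two carbons. Two new bonds close it. C4-N3 joins the acetyl-bearing carbon to the nitrile nitrogen, and N6-C2 joins the methyl-bearing nitrogen to the nitrile carbon. No pair of atoms bonded on the left comes apart. The triple bonds C4-N8 and N3-C2 each stand as a ring bond on the right. The ring is drawn with no formal charges, N8 and N6 included. Only the level of the energy changes: the geometries are those of B3LYP-D3(BJ)/def2-SVP; by reaction energy is meant the difference between the separate, relaxed molecules of the two sides; the energies are electronic, in the gas phase. From M06-2X/def2-TZVP to ωB97M-V/def2-TZVP this step's reaction energy goes from -83.4 kcal/mol to -86.7 kcal/mol: the reaction energy shifts by -3.3 kcal/mol. Among the 63 steps counted for this class, the same change of level shifts the reaction energy by -2.6 kcal/mol in the median, by -3.4 kcal/mol to -1.9 kcal/mol in eight of ten; this step, one of those counted, lies inside that span. On a further step of the class, its reaction energy at M06-2X/def2-TZVP less 2.6 kcal/mol stands for the one at ωB97M-V/def2-TZVP, with a margin of 0.8 kcal/mol, that span's farthest reach from its median; the margin tells how well the one level can stand in for the other in this class, not how accurate either is. Worked on this step, -83.4 kcal/mol less 2.6 kcal/mol makes -86.0 kcal/mol; at ωB97M-V/def2-TZVP the calculation gives -86.7 kcal/mol; 0.7 kcal/mol apart, inside the margin.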